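Can you take me through this step, `C/[CH:3]=[N+:6](/C)[O-:2].C/[N:8]=[CH:4]/CC(F)F>>C[C@H:3]1[N:6](C)[O:2][N:8](C)[C@@H:4]1CC(F)F`, bond by bond?

Two bonds have to be made: C3-C4 and O2-N8. The step drawn here, read from left to right, is a 1,3-dipolar cycloaddition of a nitrone to an imine. This way round is one of two ways in which these two partners could add; calculation alone does not settle which way such partners take in an experiment.

Start on the left, with two open-chain molecules. In the nitrone, C3 is double-bonded to N6 and carries a methyl group and a hydrogen. N6 also carries a methyl group and O2, with a formal positive charge on N6 and a formal negative charge on O2. In the imine, C4 is double-bonded to N8. N8 carries a methyl group, and C4 carries a hydrogen and a methylene group, which in turn bears a difluoromethyl group.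

On the right stands one neutral molecule, a saturated five-membered ring made of C3, N6, O2, N8 and C4. No atom leaves: C3-N6 drops to a single bond and C4-N8 drops to a single bond. O2 now sits between two nitrogens, N6 and N8, and the formal charges are gone. C3 and C4 are neighbouring stereocentres, each with the configuration drawn in the product.

Reaction energies are differences between the separate, relaxed molecules of the two sides; the energies are electronic, in the gas phase; one set of geometries, optimised at B3LYP-D3(BJ)/def2-SVP, serves both levels. This step's reaction energy reads 2.4 kcal/mol at B3LYP-D3(BJ)/def2-SVP and 0.7 kcal/mol at ωB97M-V/def2-TZVP: the reaction energy shifts by -1.7 kcal/mol. Among the 73 steps counted for this class, the median shift is -2.9 kcal/mol, with eight of ten between -5.4 kcal/mol and -1.5 kcal/mol; this step is not among those counted; it lies inside that span. With a further step of this class in hand, the estimate of the reaction energy at ωB97M-V/def2-TZVP is the value at B3LYP-D3(BJ)/def2-SVP less 2.9 kcal/mol, with a margin of 2.5 kcal/mol, that span's farthest reach from its median; the margin tells how well the one level can stand in for the other in this class, not how accurate either is. Worked on this step, 2.4 kcal/mol less 2.9 kcal/mol makes -0.5 kcal/mol, against 0.7 kcal/mol at ωB97M-V/def2-TZVP; the two values lie 1.2 kcal/mol apart, inside the margin.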